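Student: How high is the barrier for this ring to come apart, how long are the breaking bonds at the top, and what does the transition state look like?

Tutor: Let us begin where the forecaster began. It could see the drawn structures and which bonds change, and it could see no number from the calculation. This is the step that lay in front of it: `CC(C)[c:6]1[n:9][n:7](C)[c:8](=O)[o:4]1>>CC(C)[C:6]#[N+:9][N-:7]C.O=[C:8]=[O:4]`.

As drawn, from left to right, this step is a loss of carbon dioxide from a 1,3,4-oxadiazol-2(3H)-one to a nitrile imine.

Read the left side of the drawing slowly. The drawn ring has five members. Going round it, you meet C6, N9, N7, C8 and O4, and O4 joins back to C6. C6 carries the isopropyl group, N7 carries a methyl group, and C8 carries an oxygen outside the ring. Now read the right side. C6 and N9 are joined by a triple bond, N9 bears a formal plus charge and N7 a formal minus charge. C8 has left with both of its oxygens as carbon dioxide. So two ring bonds must break, C6-O4 and N7-C8, and no new bond forms.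

From this much, the forecaster built its picture. The forecaster reasoned that a stable ring would be traded for a high-energy dipole. It concluded that the product side should be the higher one in enthalpy, and it expected a barrier to match. The forecaster expected a late transition state, since the ring would have to be close to two separate fragments before the triple bond and the linear carbon dioxide were established. The forecaster expected C6-O4 to be stretched the most, because its loss would let C6 become the triple-bonded carbon. It reasoned that the isopropyl group should help there. The forecaster judged N7-C8 an amide-type bond kept short by the nitrogen lone pair, and it expected that bond to stretch less.

Now we can leave the drawing and turn to the calculation, taking the energy as our starting question. Energies are given in enthalpy at ωB97X-D/def2-TZVP//B3LYP-D3(BJ)/def2-SVP in the gas phase, unless something else is named, and a barrier is counted from the minimum at the reactant end of the path. The two ends of the path are separated by a 44.8 kcal/mol reaction energy in enthalpy between the minima at the two ends of the path at ωB97X-D/def2-TZVP//B3LYP-D3(BJ)/def2-SVP in the gas phase. For the climb itself, the calculation finds a barrier of 55.3 kcal/mol in enthalpy above the minimum at the reactant end of the path at ωB97X-D/def2-TZVP//B3LYP-D3(BJ)/def2-SVP in the gas phase. The blind forecast of 37.0 kcal/mol for the barrier in enthalpy above the minimum at the reactant end of the path at ωB97X-D/def2-TZVP//B3LYP-D3(BJ)/def2-SVP in the gas phase came out 18.3 kcal/mol too low.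

That answers the question of height, and the geometry is the next thing to look at. Take the two ring bonds one at a time, and begin with the one beside the ring oxygen. The optimised structures have C6-O4 measuring 1.36 Å at the reactant end of the path and C6-O4 measuring 2.55 Å at the transition state. The forecast of 2.10 Å for C6-O4 came out 0.45 Å too short.

Then comes the other ring bond, the one beside the methyl-bearing nitrogen. Here the computed geometries have N7-C8 measuring 1.37 Å at the reactant end of the path and N7-C8 measuring 1.67 Å at the transition state. The forecast of 1.85 Å for N7-C8 came out 0.18 Å too long.

Lengths are only one way to follow a bond, so let us add a second measure. By bond order is meant the Wiberg bond order in the IAO basis, by charge the IAO charge, at B3LYP-D3(BJ)/def2-SVP. The two breaking bonds come out with a C6-O4 bond order of 0.08 at the transition state and an N7-C8 bond order of 0.61. Among the bonds that remain, the saddle structure has a C6-N9 bond order of 2.30, an N9-N7 bond order of 1.25 and a C8-O4 bond order of 1.59.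

We can also follow the two atoms at the ends of the breaking bonds by their charge, comparing each atom with itself along the path. The ring oxygen carries -0.31 e on O4 at the reactant end of the path, set against -0.54 e on O4 at the transition state. The nitrogen with the methyl group carries -0.07 e on N7 at the reactant end of the path, set against -0.15 e on N7 at the transition state.

The last question is how the transition state looks as a whole, and for that we ask how much of each change has been covered. C6-O4 has covered 92% of the way to its product bond order, while N7-C8 has covered 49% of the way to its product bond order. On average the two breaking bonds stand at 70% of their change in bond order. The calculation also gives a synchronicity of 0.69 at the transition state. Along the path C6-O4 changes before N7-C8. The path has a single stage. As to the position of the saddle point along the path, the blind forecast that the transition state would be late holds: the transition state is late.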